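Student: How high is the barrier when `[CH3:9][NH:7]O` hands two hydrogen atoms to `C[C:8]#[N:6]`, and what does the transition state look like?

Tutor: Let us begin with someone who saw only the drawn structures. The forecaster pictured a transfer of two hydrogen atoms around a ring of six reacting atoms. It reasoned that the hydrogen travelling from carbon to carbon would behave like a hydride, pushed by the lone pair on the donor nitrogen. It reasoned that the hydrogen travelling from nitrogen to nitrogen would behave like a proton. The forecaster thought the hydroxyl group would make the donor's bond from nitrogen to hydrogen easier to give up. The forecaster judged the nitrile to be a poor acceptor of hydrogen, since its triple bond was thought to be strong and its carbon only weakly electrophilic. It expected the exchange between two neutral closed-shell molecules to cost a great deal of energy. The forecaster assumed that the step would be close to thermoneutral, so the saddle point should lie in the middle of the path.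

Now the structures themselves. To fix the names, partner A is `[CH3:9][NH:7]O`, which bears H9, H7, N7 and C9, and partner B is `C[C:8]#[N:6]`, which bears N6 and C8. Reading the drawn reaction `O[NH:7][CH3:9].C[C:8]#[N:6]>>O[N:7]=[CH2:9].C/[CH:8]=[N:6]/[H]`, C9-H9 breaks and N7-H7 breaks on the donor side. On the acceptor side H9-C8 forms and H7-N6 forms. What remains of the donor is `C=NO`, and the nitrile becomes `[H]/N=C/C`.

How long are the changing bonds at the saddle point? Take the hydrogen moving between the two carbon atoms. The calculation gives H9-C8 measuring 1.38 Å at the transition state, and beside it C9-H9 measuring 1.38 Å. On that new bond to carbon: the forecast of 1.42 Å for H9-C8 is 0.04 Å longer than the calculated value and counts as a hit. Then the hydrogen between the two nitrogen atoms. Here the calculation gives N7-H7 measuring 1.27 Å, against N7-H7 measuring 1.02 Å at the reactant end of the path. On that stretched bond: the blind forecast of 1.25 Å for N7-H7 at the transition state is 0.02 Å shorter than the calculated value and counts as a hit. The vibration that carries the system over the saddle point appears as a single imaginary frequency of 1622i cm-1.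

How far have the bonds come? A word on terms: by bond order is meant the Wiberg bond order in the IAO basis, by charge the IAO charge, at B3LYP-D3(BJ)/def2-SVP. According to the calculation, on average the four forming and breaking bonds stand at 49% of their change in bond order at the transition state. It also finds that at the transition state, H9-C8, C9-H9 and N7-H7 are about equally far along, and it assigns a synchronicity of 0.99 at the transition state. As for the course of the path, the path runs in one stage. On the place of the saddle point along it: the blind forecast that the transition state would be central holds: this is a central transition state.

What does each molecule pay to reach that geometry? A convention comes before any energy: unless something else is named, an energy here is an electronic energy at ωB97M-V/def2-TZVP on geometries from B3LYP-D3(BJ)/def2-SVP in the gas phase, and a barrier is counted from the complex of the two partners. In the calculation, the electronic distortion energy of partner A at B3LYP-D3(BJ)/def2-SVP in the gas phase, 50.1 kcal/mol, is larger than that of partner B, 16.5 kcal/mol. Between the two ends, the calculation finds a reaction energy in electronic energy between the minima at the two ends of the path at ωB97M-V/def2-TZVP//B3LYP-D3(BJ)/def2-SVP in the gas phase that comes to 5.9 kcal/mol. At this level and between these minima, the step is more uphill than the forecaster's guess of close to thermoneutral.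

That leaves your question about the height. The calculation gives a barrier of 50.6 kcal/mol in electronic energy above the complex of the two partners at M06-2X/def2-TZVP//B3LYP-D3(BJ)/def2-SVP in the gas phase. It also gives a barrier of 51.1 kcal/mol in electronic energy above the complex of the two partners at ωB97M-V/def2-TZVP//B3LYP-D3(BJ)/def2-SVP in the gas phase. On the height: the blind forecast of 46.0 kcal/mol for the barrier in electronic energy above the complex of the two partners at ωB97M-V/def2-TZVP//B3LYP-D3(BJ)/def2-SVP in the gas phase lies 5.1 kcal/mol under the calculated value.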